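Looking at `COC(OC)[C:4](=[CH2:5])[CH2:6][S:7][C:2]#[N:3]>>COC(OC)[C:4]([CH2:5][N:3]=[C:2]=[S:7])=[CH2:6]`, the forecaster pictured the six atoms C5, C4, C6, S7, C2 and N3 in one cyclic array. S7-C6 should break while N3 should reach toward the terminal alkene carbon C5.

As drawn, from left to right, this step is a [3,3]-sigmatropic rearrangement of an allylic cyanate or thiocyanate to an isocyanate or isothiocyanate.

What do the drawn structures require? In the reactant, C4 carries the dimethoxymethyl group and has a double bond to C5. Its other neighbour, C6, is bonded to S7, and S7 is bonded to the cyano carbon C2, which has a triple bond to N3. In the product, N3 is bonded to C5 and C2 has double bonds to both N3 and S7, while the alkene now joins C4 and C6. So N3-C5 forms and S7-C6 breaks, C2-S7 rises to a double bond, and C4-C5 drops to a single bond.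

How stretched should the two reacting bonds be at the saddle point? The forecaster reasoned that sulfur forms long, soft bonds, so S7-C6 should stretch well beyond its normal single-bond length. The forecaster argued that nitrogen is smaller and that the array is not symmetric, so N3-C5 should be the shorter distance of the two.

Where along the path should the transition state sit? The forecaster reasoned that a strong new carbon-sulfur double bond would replace a weaker carbon-sulfur single bond, so that the product should lie below the reactant. The forecaster judged that both bonds should have changed substantially at the saddle point, and that the transition state would be central.

How high should the barrier be? The forecaster assumed that allyl thiocyanates of this kind react on mild heating, and that the dimethoxymethyl group on C4 would perturb the barrier only weakly.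

Now to the calculation, and to the saddle point itself. The optimised structure has a single imaginary frequency of 278i cm-1. The path has a single stage. N3-C5 makes up 70% of the stretching of the two forming and breaking bonds in the imaginary mode, and S7-C6 makes up 30% of the stretching of the two forming and breaking bonds in the imaginary mode.

What are the distances? In the calculation the new bond comes to N3-C5 at 1.44 Å at the product end of the path, with N3-C5 at 2.12 Å at the transition state. The forecast of 2.15 Å for N3-C5 was 0.03 Å too long, which counts as a hit.

At the other end of the ring, the bond to sulfur starts with S7-C6 at 1.87 Å at the reactant end of the path and reaches S7-C6 at 2.58 Å at the transition state. The forecast of 2.45 Å for S7-C6 was 0.13 Å too short, which counts as a hit.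

The next question needs a definition: by bond order is meant the Wiberg bond order in the IAO basis, by charge the IAO charge, at B3LYP-D3(BJ)/def2-SVP. How far has each reacting bond come? The saddle point carries N3-C5 with a bond order of 0.32 at the transition state and S7-C6 with a bond order of 0.33. N3-C5 has covered 32% of the way to its product bond order, and S7-C6 has covered 65% of the way to its product bond order. The two forming and breaking bonds have made 48% of their change in bond order on average. The blind forecast that the transition state would be central holds: the transition state is central.

Which of the two bonds has moved further? At the transition state, N3-C5 is less advanced than S7-C6, and along the path S7-C6 changes before N3-C5. The step has a synchronicity of 0.66 at the transition state.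

How do the remaining ring bonds stand? The calculation shows C2-S7 with a bond order of 1.51 at the transition state and C6-C4 with a bond order of 1.50. Beside them stand N3-C2 with a bond order of 2.40 and C4-C5 with a bond order of 1.41.

What happens to the charges on the ring atoms? Sulfur, S7, carries a charge of 0.22 e on S7 at the reactant end of the path and a charge of 0.00 e on S7 at the transition state. Nitrogen, N3, carries a charge of -0.23 e on N3 at the reactant end of the path and a charge of -0.29 e on N3 at the transition state. The carbon C5 has a charge of -0.26 e on C5 at the reactant end of the path and a charge of -0.14 e on C5 at the transition state, and the carbon C6 has a charge of -0.30 e on C6 at the reactant end of the path and a charge of -0.21 e on C6 at the transition state.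

That leaves the energies. Here energies are given in electronic energy at ωB97M-V/def2-TZVP//B3LYP-D3(BJ)/def2-SVP in the gas phase, unless something else is named, and a barrier is counted from the minimum at the reactant end of the path. The step as a whole comes with a -3.6 kcal/mol reaction energy in electronic energy between the minima at the two ends of the path at ωB97M-V/def2-TZVP//B3LYP-D3(BJ)/def2-SVP in the gas phase.

What does a surrounding continuum do to the climb? Going from the gas phase to a conductor-like polarizable continuum model of acetonitrile at B3LYP-D3(BJ)/def2-SVP, in electronic energy, moves the barrier, counted from the reactant at its lowest located minimum, by 0.7 kcal/mol, which counts as about the same. Going from the gas phase to a conductor-like polarizable continuum model of toluene at B3LYP-D3(BJ)/def2-SVP, in electronic energy, moves the barrier, counted from the reactant at its lowest located minimum, by 0.4 kcal/mol, which counts as about the same.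

And how high is the barrier itself? Keeping the structures of the saddle point and of the minima on both sides as B3LYP-D3(BJ)/def2-SVP gave them, the barrier in electronic energy above the minimum at the reactant end of the path in the gas phase is 18.7 kcal/mol at B3LYP-D3(BJ)/def2-SVP, 19.6 kcal/mol at B3LYP-D3(BJ)/def2-TZVP, 24.9 kcal/mol at M06-2X/6-31G(d), 27.0 kcal/mol at ωB97X-D/def2-TZVP and 26.9 kcal/mol at ωB97M-V/def2-TZVP. The blind forecast of 27.0 kcal/mol for the barrier in electronic energy above the minimum at the reactant end of the path at ωB97M-V/def2-TZVP//B3LYP-D3(BJ)/def2-SVP in the gas phase was 0.1 kcal/mol too high, which counts as a hit.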